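The forecaster reasoned from `O=C1c2[c:3]([O-:4])c(ccc2C(=O)C=C1)C.c1c([CH2:9][Br:7])ccc(c1)F>>c1(ccc(cc1)F)[CH2:9][O:4][c:3]1c(C)ccc2C(C=CC(c21)=O)=O.[Br-:7]` that O4 should attack C9 from the back while bromide left from the opposite side. The change drawn is an SN2 attack on an alkyl halide by an aryloxide. What can be read off the drawing with certainty? O4-C9 forms and C9-Br7 breaks. O4 is bonded to ring carbon C3 of the substrate, beside the carbon with the methyl group, and C9 carries the bromine and the fluorinated ring.

What would decide the height of the barrier? That needs an opinion on the attacker and another on the carbon under attack. The forecaster judged O4 a weak attacker for an oxyanion because its negative charge should spread through the ring into the carbonyl groups, but was mistaken to count both, as only the nearer one can take the charge by resonance. The forecaster expected that spread to raise the barrier. The forecaster reasoned that C9 should help in the opposite direction. It argued that the ring next to C9 should conjugate with the orbital developing there and lower the barrier. The forecaster concluded that a stabilised nucleophile and an activated benzylic centre with a good leaving group should balance out in a barrier it could name. What about the two bond lengths at the transition state? The forecaster pictured a transition state with C9-Br7 stretched and O4-C9 long beside the bond in the product ether.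

Those are opinions, and each needs a number to stand against. The neural network potential OrbMol v2 supplied both geometries and energies. Throughout, counting starts at the partners' complex, with gas-phase electronic energy, if nothing else is said.

How high is the barrier in this calculation? The step comes out with a 16.1 kcal/mol barrier. The blind guess of 14.0 kcal/mol for the barrier lies 2.1 kcal/mol under the calculated value. A single starting conformer stands behind the barrier.

What shape do the three reacting atoms make at the saddle point? The computed structure has O4-C9-Br7 at 163° at the transition state. An angle leaves open how far the bonds have changed, and that question needs its own measure. Bond orders (Wiberg) and charges are those of GFN2-xTB. The two changing bonds show an O4-C9 bond order of 0.35 at the saddle and a C9-Br7 bond order of 0.41. The bond from O4 to ring carbon C3 needs a look as well. The calculation reports a C3-O4 bond order of 1.36. And the charge on each partner? The substrate has given up charge at the saddle point, and the fluorobenzyl bromide has taken up charge at the transition state.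

That leaves the lengths, each of which has to be read on its own. Take the breaking bond: the computation returns C9-Br7 measuring 1.98 Å in the path's first minimum and C9-Br7 at 2.58 Å at the saddle. The guess of 2.40 Å for C9-Br7 is 0.18 Å shorter than the calculated value. The forming bond is the remaining question. The optimised geometry has O4-C9 at 1.46 Å at the product end and O4-C9 at 1.98 Å at the saddle point. The forecast of 2.02 Å for O4-C9 is 0.04 Å longer than the calculated value. The potential was fitted to ωB97M-V in def2-TZVPD.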